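Notes on this step, blind forecast first. The forecaster could see the two structures, the bonds that change, the level, the medium and the question asked. It could see no number of the calculation: no energy, no distance, no bond order.

The reaction as drawn: `[CH:8]#[N+:3][CH2-:5].CC(C)(C)OC(=O)[C:9](C)=[CH2:4]>>CC(C)(C)OC(=O)[C@@:9]1(C)[CH:8]=[N:3][CH2:5][CH2:4]1`. The step drawn here, read from left to right, is a 1,3-dipolar cycloaddition of a nitrile ylide to an alkene. Partner A is `[CH:8]#[N+:3][CH2-:5]`, which bears N3, C5 and C8, and partner B is `[CH2:4]=[C:9](C)C(=O)OC(C)(C)C`, which bears C4 and C9. Reading the drawing, N3 stands between C8 and C5 in partner A. In partner B, C9 carries the methyl group and the ester group, and C4 is the unsubstituted methylene end of the double bond. Two bonds form, C8-C9 and C5-C4. The product has a ring of five atoms, and N3 sits in it, double-bonded to C8.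

The forecaster reasoned that partner A would be a strongly nucleophilic dipole and that the ester group would make the alkene electron poor. It concluded that the barrier should be low. It expected the largest orbital coefficients on C5 and C4 (probably mistakenly in the case of C5, as this nitrile ylide's larger HOMO coefficient is usually placed on C8), and it judged that C5-C4 should be the shorter forming bond. C8-C9 was expected to stay clearly longer, at the carbon bearing both the methyl and the ester group. A low barrier on an exothermic ring formation should mean an early transition state with long forming bonds.

Now the calculation. The transition state here is the one that has the ester carbonyl group s-cis to the reacting double bond, with a single imaginary frequency of 377i cm-1. The path runs in one stage.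

On the side of C9, the optimised structure has C8-C9 measuring 2.51 Å at the transition state, set beside C8-C9 measuring 1.53 Å at the product end of the path. The blind forecast of 2.70 Å for C8-C9 at the transition state was 0.19 Å too long. At the methylene end of partner B, the geometry has C5-C4 measuring 2.36 Å, set beside C5-C4 measuring 1.54 Å at the product end of the path. The blind forecast of 2.25 Å for C5-C4 at the transition state was 0.11 Å too short, which counts as a hit. The motion over the saddle point is shared out like this: C8-C9 makes up 34% of the stretching of the two forming bonds in the imaginary mode, and C5-C4 makes up 66% of the stretching of the two forming bonds in the imaginary mode.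

How far have the bonds come? One convention for these notes: the bond orders are of Wiberg's kind, in the IAO basis and the charges are IAO charges, at B3LYP-D3(BJ)/def2-SVP. The saddle point has C8-C9 with a bond order of 0.18 at the transition state and C5-C4 with a bond order of 0.28. Of the bonds present from the start, the calculation has C9-C4 with a bond order of 1.61 and N3-C5 with a bond order of 1.44. C8-C9 has made 19% of its change in bond order, and C5-C4 has made 28% of its change in bond order. On average the two forming bonds stand at 23% of their change in bond order. The blind forecast that the transition state would be early holds: the saddle point is early.

Now the energy side. Energies are given in electronic energy at PBE0-D3(BJ)/def2-TZVP//B3LYP-D3(BJ)/def2-SVP in the gas phase and a barrier is counted from the separated molecules, unless something else is named. Bending the partners into shape takes 10.9 kcal/mol of electronic energy to distort partner A into its transition-state shape at B3LYP-D3(BJ)/def2-SVP in the gas phase. Partner B needs 4.1 kcal/mol of electronic energy to distort partner B into its transition-state shape at B3LYP-D3(BJ)/def2-SVP in the gas phase. Once they are in place, the pair has an electronic interaction energy of -14.0 kcal/mol between the two distorted partners at the transition state at B3LYP-D3(BJ)/def2-SVP in the gas phase. The finished ring comes with a reaction energy of -75.2 kcal/mol at PBE0-D3(BJ)/def2-TZVP//B3LYP-D3(BJ)/def2-SVP in the gas phase, in electronic energy, between the separate, relaxed molecules of the two sides.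

That leaves the climb to the saddle point, which has two starting points. The first comes out as a 6.1 kcal/mol barrier at PBE0-D3(BJ)/def2-TZVP//B3LYP-D3(BJ)/def2-SVP in the gas phase, in electronic energy, above the complex of the two partners. The second comes out as a 1.1 kcal/mol barrier at PBE0-D3(BJ)/def2-TZVP//B3LYP-D3(BJ)/def2-SVP in the gas phase, in electronic energy, above the separated molecules. The blind forecast of 6.5 kcal/mol for the barrier in electronic energy above the separated molecules at PBE0-D3(BJ)/def2-TZVP//B3LYP-D3(BJ)/def2-SVP in the gas phase was 5.4 kcal/mol too high.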